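`C[C:5]1(C)[N:4]=[N:3][C:7](c2ccoc2)(c2ccoc2)[S:2]1`

C5 carries two methyl groups, C7 carries two furan rings, and the sulfur atom S2 bridges these two carbons: `C[C:5]1(C)[N:4]=[N:3][C:7](c2ccoc2)(c2ccoc2)[S:2]1>>C[C:5](C)=[S+:2][C-:7](c1ccoc1)c1ccoc1.[N:4]#[N:3]`. As drawn, from left to right, this step is a loss of dinitrogen from a 2,5-dihydro-1,3,4-thiadiazole to a reactive thiocarbonyl ylide, which goes on to a thiirane in the Barton-Kellogg olefination. Each furan ring is joined to C7 through a ring carbon that has no bond to the ring oxygen. Neither C5 nor C7 carries a hydrogen. The left side is one neutral molecule, a five-membered ring made of two carbons, two nitrogens and one sulfur. In that ring, N4 is bonded to C5 and N3 is bonded to C7, and the two nitrogens share a double bond and have no other partners. The right side holds two separate molecules. One is the open thiocarbonyl ylide, drawn with a formal plus charge on S2 and a formal minus charge on C7, and these two charges cancel over the molecule as a whole. The other is dinitrogen, made of N4 and N3 alone. Two bonds break: C5-N4 and N3-C7. No pair of atoms that was unbonded on the left is bonded on the right. C5-S2 rises to a double bond in the ylide. N4-N3 is drawn as a triple bond on the right. C7 is drawn with three bonds in the ylide, one to S2 and one to each furan ring.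

One set of geometries, optimised at B3LYP-D3(BJ)/def2-SVP, serves both levels; the energies are electronic, in the gas phase; each reaction energy is taken between the separate, relaxed molecules of the two sides. For this step the calculation gives a reaction energy of 3.5 kcal/mol at B3LYP-D3(BJ)/def2-SVP and of -5.3 kcal/mol at B3LYP-D3(BJ)/def2-TZVP: the reaction energy shifts by -8.8 kcal/mol; so the reaction energy changes sign with the level. Within the class, over 31 counted steps, the shift has its median at -9.8 kcal/mol; -10.9 kcal/mol to -8.9 kcal/mol holds eight of ten; this step, one of those counted, lies over that span. Given a further step of the class, the estimate of the reaction energy at B3LYP-D3(BJ)/def2-TZVP is the value at B3LYP-D3(BJ)/def2-SVP less 9.8 kcal/mol, give or take 1.1 kcal/mol (how far that span reaches from its median); what the margin covers is the shift's spread among the counted steps, not the error of either level. Worked on this step, 3.5 kcal/mol less 9.8 kcal/mol makes -6.3 kcal/mol; the calculation at B3LYP-D3(BJ)/def2-TZVP has -5.3 kcal/mol; the two values lie 1.0 kcal/mol apart, inside the margin; since the margin is the span's longer side, a step beyond the end nearer the median can still lie inside it.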